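`CC/[N:3]=[C:7](\C)[O:1][C:2](=O)C(C)(C)C`

An ethyl group sits on N3, a methyl group on C7 and a tert-butyl group on the carbonyl carbon C2 in the reaction `CC/[N:3]=[C:7](\C)[O:1][C:2](=O)C(C)(C)C>>CC[N:3]([C:7](C)=[O:1])[C:2](=O)C(C)(C)C`. The step drawn here, read from left to right, is a Mumm rearrangement. The reactant is an acyl imidate: N3 is joined to C7 by a double bond, and C7 also carries O1, the oxygen that links it to C2. C2 is an acyl carbon, bearing a carbonyl oxygen of its own besides O1 and the tert-butyl group. N3 carries the ethyl group and C7, and it has no bond to C2. Two atoms, C7 and O1, lie between N3 and C2 along the chain. The acyl carbon C2 changes partner in this step: N3-C2 forms and O1-C2 breaks. C7-O1 rises to a double bond, and C7-N3 drops to a single bond. The product is an imide: N3 now bears the ethyl group, an acetyl group through C7 and the acyl group through C2, and O1 is the carbonyl oxygen of the acetyl group. Both barriers count from the reactant at its lowest located minimum, at B3LYP-D3(BJ)/def2-SVP in the gas phase, with geometries and harmonic frequencies of that level; in this class one molecule passes through the saddle point. Vibrations keep half a quantum each even at absolute zero: the zero-point energy; its change on the way to the saddle point goes into the barrier. The correction of -1.1 kcal/mol carries this step's electronic barrier, 17.6 kcal/mol, to the barrier with zero-point energy, 16.5 kcal/mol. Counted over 155 of the class's steps, the correction has a median of -0.8 kcal/mol; the middle four fifths reach from -1.1 kcal/mol to -0.6 kcal/mol; the step told here lies at the lower end of that range. For a further step of the class: its electronic barrier less 0.8 kcal/mol, margin 0.3 kcal/mol: enough in at least four of five counted steps. What the median correction gives here, 16.8 kcal/mol, misses the computed 16.5 kcal/mol by 0.3 kcal/mol: inside the margin.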